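I start with what the forecaster could see. It had the two drawn structures, the list of bonds that change, the level and the medium. It had no number from the calculation. I put myself in the same seat.

The reactant is `C/[N:8]=[O+:6]/[CH-:4]C[C@H:7](C)[C:1](=O)O`. C4 carries a formal negative charge. O6 next to it carries a formal positive charge and is drawn with a double bond to N8. One methylene group away from C4 sits C7. C7 bears a methyl group and the carboxyl carbon C1. The product is `C[N:8]([O:6][CH:4]1C[CH:7]1C)[C:1](=O)O`. There C4 and C7 share a three-membered ring. The carboxyl group now sits on N8. I read off the changes. C4-C7 forms. N8-C1 forms. C7-C1 breaks. Both formal charges are gone in the product.

Now the forecast. The forecaster reasoned that the lone pair on C4 attacks C7 while the carboxyl group leaves C7 for N8. It thought that the loss of the two charges should make the step strongly downhill. It nevertheless expected a costly saddle point, since three bonds would have to change at once around a loop of five atoms. The forecaster pictured C1 as partly bonded to both C7 and N8 at the top. It judged that arrangement awkward, so a simple collapse of the charges with almost no climb was not what it expected. For the geometry, the forecaster thought the attack of C4 on C7 would be partly advanced. It expected the contact of N8 with C1 to be somewhat longer and less developed than that one. The forecaster assumed that C7-C1 would be stretched but still there. Its guess on position was therefore that the saddle point would sit in the middle of the path.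

I turn to the optimised saddle point, bond by bond. The ring-closing contact comes first in my list. The structure shows a C4-C7 distance of 2.09 Å at the transition state. The forecast of 2.05 Å for C4-C7 was 0.04 Å too short, which counts as a hit. For scale, the finished ring has a C4-C7 distance of 1.51 Å at the product end of the path.

Next the migrating carboxyl group and its new partner. Here I find an N8-C1 distance of 1.72 Å at the transition state. On this contact: the forecast of 2.10 Å for N8-C1 was 0.38 Å too long. The bond that lets go is the third item, with a C7-C1 distance of 1.78 Å.

Lengths alone do not tell me how far each bond has come. I need bond orders. A word on terms: by bond order is meant the Wiberg bond order in the IAO basis, by charge the IAO charge, at B3LYP-D3(BJ)/def2-SVP. Then I go through them. N8-C1 has made 57% of its change in bond order at the transition state. C4-C7 has made 24% of its change in bond order. The guess that N8-C1 would be longer and less developed than C4-C7 does not hold. C7-C1 has made 28% of its change in bond order. Across the set, on average the three forming and breaking bonds stand at 37% of their change in bond order. As for where the top sits on the path, the blind forecast that the transition state would be central does not hold: the saddle point is early.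

Only the energies remain. The convention comes before any of them: energies are given in electronic energy at ωB97M-V/def2-TZVP//B3LYP-D3(BJ)/def2-SVP in the gas phase, unless something else is named, and a barrier is counted from the minimum at the reactant end of the path. The step ends with a reaction energy in electronic energy between the minima at the two ends of the path at ωB97M-V/def2-TZVP//B3LYP-D3(BJ)/def2-SVP in the gas phase that comes to -37.4 kcal/mol. The height of the climb is my last question. The computed answer is a 41.1 kcal/mol barrier in electronic energy above the minimum at the reactant end of the path at ωB97M-V/def2-TZVP//B3LYP-D3(BJ)/def2-SVP in the gas phase. The blind forecast of 40.0 kcal/mol for the barrier in electronic energy above the minimum at the reactant end of the path at ωB97M-V/def2-TZVP//B3LYP-D3(BJ)/def2-SVP in the gas phase was 1.1 kcal/mol too low, which counts as a hit.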